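Look at the two reactants on the board, `N#CC[C:2]#[N+:9][S-:4]` and `C[C:2]#[N+:9][S-:4]`, each meeting the same ring partner, `CO[C:8]1=[CH:6]CCC1=O`. In each of the first two, C2 is the carbon end of the chain C2, N9, S4, and S4 is the sulfur end. In the ring partner, C8 carries the methoxy group and stands next to the ketone carbonyl, while C6 carries a hydrogen. Which bonds form? Two of them: C2-C6 and S4-C8. Where is the change? It sits on C2, an atom that gains a bond: the cyanomethyl member has a cyanomethyl group there, and the methyl member has a methyl group.

What would you expect from the structures alone? The forecaster reasoned that the conjugated ketone would take electrons from the occupied orbital of the reactant that holds C2. It reasoned that more electron density on C2 should lower the barrier. The forecaster thought the methyl group would be a weak donor toward C2. The cyano group should pull density away from C2 through the intervening methylene, and that pull should stay damped. The forecaster concluded that the methyl member would have the lower barrier and that a definite gap would separate the two.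

Energies are given in electronic energy at ωB97M-V/def2-TZVP//B3LYP-D3(BJ)/def2-SVP in the gas phase, unless something else is named, and a barrier is counted from the separated molecules. On the order of the two barriers: the blind forecast that the methyl member would have the lower barrier does not hold: the barrier in electronic energy above the separated molecules at ωB97M-V/def2-TZVP//B3LYP-D3(BJ)/def2-SVP in the gas phase for the methyl member, 8.3 kcal/mol, is higher than that for the cyanomethyl member, 4.7 kcal/mol. The blind forecast of 1.5 kcal/mol for the gap by which the methyl member would lie below the other, both barriers taken in electronic energy above the separated molecules at ωB97M-V/def2-TZVP//B3LYP-D3(BJ)/def2-SVP in the gas phase, came out 5.1 kcal/mol too large. What does the swap on C2 do, then? In the calculation, the barrier in electronic energy above the separated molecules at ωB97M-V/def2-TZVP//B3LYP-D3(BJ)/def2-SVP in the gas phase of the methyl member lies 3.6 kcal/mol above that of the cyanomethyl member.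

Now open each transition state and judge for yourself what you see. The bond orders are of Wiberg's kind, in the IAO basis and the charges are IAO charges, at B3LYP-D3(BJ)/def2-SVP. Where on the path do they stand? The transition state is early in both members. The group sits on C2. The bond to ask about next is C2-C6. C2-C6 at the transition state of the cyanomethyl member, 2.26 Å, is longer than that bond at the transition state of the methyl member, 2.19 Å. What about the sulfur end, where S4 meets C8? S4-C8 at the transition state of the cyanomethyl member, 3.15 Å, is longer than that bond at the transition state of the methyl member, 3.03 Å. Within the methyl member you can also compare the two new bonds: at the transition state of the methyl member, C2-C6 is further along than S4-C8. Now look at the atom that carries the group. The charge on C2 at the transition state of the methyl member, 0.13 e, is more positive than that at the transition state of the cyanomethyl member, 0.10 e. What of the two carbons of the ring partner? The two members are about the same in the charge on C6 and the charge on C8, all at the transition state.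

Where does the step end? The reaction energy in electronic energy between the separate, relaxed molecules of the two sides at ωB97M-V/def2-TZVP//B3LYP-D3(BJ)/def2-SVP in the gas phase for the cyanomethyl member, -53.2 kcal/mol, is lower than that for the methyl member, -44.6 kcal/mol. Here is one more pair of barriers for you to set beside the first: the barrier in electronic energy above the separated molecules at B3LYP-D3(BJ)/def2-SVP in the gas phase for the methyl member, 0.3 kcal/mol, is higher than that for the cyanomethyl member, -2.9 kcal/mol.

Does the barrier go along with the C2-C6 distance at the transition state in this pair?

In this pair the lower barrier in electronic energy above the separated molecules at ωB97M-V/def2-TZVP//B3LYP-D3(BJ)/def2-SVP in the gas phase goes with the longer C2-C6 distance at the transition state.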